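`C[B:6](C)[C@H:8]1[CH:1]=[CH:9][CH:3]=[C:7]1Br>>C[B:6](C)[C@@H:1]1[CH:8]=[C:7](Br)[CH:3]=[CH:9]1`

`C[B:6](C)[C@H:8]1[CH:1]=[CH:9][CH:3]=[C:7]1c1ccc(F)cc1>>C[B:6](C)[C@@H:1]1[CH:8]=[C:7](c2ccc(F)cc2)[CH:3]=[CH:9]1`

One class holds both reactions shown: taken from left to right as drawn, either one is a [1,5]-sigmatropic shift of a boryl group around a cyclopentadiene ring.

The single change between the two structures is the group on C7: a bromine atom in the bromo member, a 4-fluorophenyl ring in the 4-fluorophenyl member. The left-hand side of each reaction is a five-membered carbon ring whose saturated carbon, C8, carries a dimethylboryl group through the boron atom B6. The right-hand side is an isomer of that molecule, in which C1 is the saturated ring carbon and carries the dimethylboryl group. In both members, B6-C1 forms and B6-C8 breaks. Within the ring, C8-C7 rises to a double bond and C9-C3 rises to a double bond, while C1-C9 drops to a single bond and C3-C7 drops to a single bond. The changed group stands on C7 on both sides, and C7 is therefore an atom of two bonds that change, C8-C7 and C3-C7. It is on neither of the two carbons that exchange their bonds to B6. On the left-hand side, C7 is directly next to C8, the carbon bonded to B6. On the right-hand side, C8 stands between C7 and C1, the carbon bonded to B6, which places the group one atom further off from the boron-bearing carbon.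

Reactants and products keep their gas-phase structures, and the solvent model is applied to these in a single-point calculation; which member has the lower, that is the more negative, reaction energy is said only for differences above 1.0 kcal/mol; what is compared throughout is the electronic reaction energy at B3LYP-D3(BJ)/def2-SVP; either member's reaction energy is a difference between the reactant and the product, each at its lowest located minimum: right-hand side less left-hand side.

In the gas phase the bromo member shows a reaction energy of 1.3 kcal/mol, the 4-fluorophenyl member one of 2.3 kcal/mol, 1.0 kcal/mol from each other: no lower member is named.

In a conductor-like polarizable continuum model of acetonitrile the reaction energy of the bromo member is 1.1 kcal/mol and that of the 4-fluorophenyl member 2.4 kcal/mol: a difference of 1.3 kcal/mol, and the bromo member lies lower.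

Run the 4-fluorophenyl member's reaction forwards and the bromo member's backwards, on paper: the energy of that exchange is the 4-fluorophenyl member's reaction energy less the bromo member's.

From the gas phase to the conductor-like model of acetonitrile, -0.2 kcal/mol is the shift of the bromo member's reaction energy and +0.1 kcal/mol that of the 4-fluorophenyl member's; that takes the difference from +1.0 kcal/mol to +1.3 kcal/mol: a change of 0.3 kcal/mol.

For this class the count runs over 65 pairs, which draw on 50 reactions: a reaction energy shifts by 0.2 kcal/mol in the median, a difference by 0.3 kcal/mol (sizes only); eight in ten differences change by 0.9 kcal/mol at most; for the 47 pairs that can be ranked in the gas phase, the ranking in the conductor-like model of acetonitrile is the same in 46, reversed in none and too close to call in 1; this pair was itself counted.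

Looking ahead to the next pair of this class, the difference in the conductor-like model of acetonitrile can be put equal to the one in the gas phase, a rule that is off by 0.9 kcal/mol or less eight times out of ten; the lower member stays the lower in 46 of 47 pairs that can be ranked; here the difference is no steadier than a single reaction energy, whose median shift is 0.2 kcal/mol against 0.3 kcal/mol; whether the continuum model is right in itself, these counts do not say.

For this pair the rule is off by 0.3 kcal/mol, a miss within the 0.9 kcal/mol that covers eight pairs in ten; the call is too close in the gas phase; in the conductor-like model of acetonitrile the lower reaction energy belongs to the bromo member.

How often such an estimate holds was counted on some computed cases of the class; for further cases it may hold less often.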